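The trifluoromethyl member: `F[C:3](F)(F)[S@+:4]([CH2-:7])[CH2:1][CH3:6]>>F[C:3](F)(F)[S:4][CH3:7].[CH2:1]=[CH2:6]`

The 1,3-dioxolan-2-yl member: `C1COC([S@@+:4]([CH2-:7])[CH2:1][CH3:6])O1>>C1COC([S:4][CH3:7])O1.[CH2:1]=[CH2:6]`

Taken from left to right as drawn, each of the two reactions is an alpha',beta elimination of a free sulfonium ylide over five centres, the ylide carbon taking the beta hydrogen, giving an alkene and a sulfide.

One change separates the two: the group on S4. The trifluoromethyl member carries a trifluoromethyl group there, attached through C3; the 1,3-dioxolan-2-yl member carries a five-membered ring with two oxygens, attached through the ring carbon between those oxygens. Left-hand side, each member: one molecule, a sulfonium ylide, with S4 formally positive and bearing the negatively charged methylene C7, the ethyl chain C1-C6 and the group. Right-hand side, each member: two molecules, a sulfide in which S4 holds the group and the methyl carbon C7, and the alkene made of C1 and C6. The same bonds change in both: H6-C7 forms, H6-C6 breaks, C1-S4 breaks, and C6-C1 rises to a double bond. On each side the group sits directly on S4, one of the atoms whose bonds change.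

Neither the kind of energy nor the level changes: each number is an electronic reaction energy at B3LYP-D3(BJ)/def2-SVP; the same structures, those optimised in the gas phase, are used in both media; lower means more negative or less positive, and a lower member is named only where the two differ by more than 1.0 kcal/mol; for both members the reaction energy is taken between the separate, relaxed molecules of the two sides, right-hand side less left-hand side.

Taken in the gas phase, the reaction energy is -29.5 kcal/mol in the trifluoromethyl member's case and -27.6 kcal/mol in the 1,3-dioxolan-2-yl member's; the two differ by 1.9 kcal/mol, with the trifluoromethyl member the lower.

The reaction energies in a conductor-like polarizable continuum model of toluene are -29.6 kcal/mol (the trifluoromethyl member) and -28.0 kcal/mol (the 1,3-dioxolan-2-yl member), so that the trifluoromethyl member lies 1.6 kcal/mol lower.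

The difference, the 1,3-dioxolan-2-yl member's reaction energy less the trifluoromethyl member's, is itself a reaction energy: that of a formal exchange, the 1,3-dioxolan-2-yl member's reaction run forwards and the trifluoromethyl member's run backwards.

From the gas phase to the conductor-like model of toluene, -0.1 kcal/mol is the shift of the trifluoromethyl member's reaction energy and -0.4 kcal/mol that of the 1,3-dioxolan-2-yl member's; the difference reads +1.9 kcal/mol in the gas phase and +1.6 kcal/mol in the conductor-like model of toluene and so changes by 0.3 kcal/mol.

For this class the count runs over 45 pairs, which draw on 38 reactions: 0.2 kcal/mol is the median size of a difference's change, 0.5 kcal/mol that of a reaction energy's shift; in eight pairs out of ten the change is 0.5 kcal/mol or less; for the 33 pairs that can be ranked in the gas phase, the ranking in the conductor-like model of toluene is the same in 32, reversed in none and too close to call in 1; this pair is one of the pairs counted for the class.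

For one more pair from the class, estimate the difference in the conductor-like model of toluene by the one in the gas phase; eight times out of ten the two lie within 0.5 kcal/mol; the ranking is kept in 32 of 33 ranked pairs; for a single reaction energy the median shift is 0.5 kcal/mol: at least twice a difference's 0.2 kcal/mol; the counts compare one setting with the other and give no verdict on the continuum model.

Held against that rule, this pair's difference changes by 0.3 kcal/mol, within the rule's 0.5 kcal/mol; and the trifluoromethyl member keeps the lower reaction energy from the gas phase to the conductor-like model of toluene.

How often such an estimate holds was counted on some computed cases of the class; for further cases it may hold less often.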